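Two bonds have to be made in `CS(=O)(=O)[N:7]=[N+:6]=[N-:5].CC(=O)N(C)[CH:3]=[CH2:4]>>CC(=O)N(C)[C@@H:3]1[N:5]=[N:6][N:7](S(C)(=O)=O)[CH2:4]1`: N7-C4 and N5-C3. In the same step, C4-C3 drops to a single bond, and N7-N6 drops to a single bond. As drawn, from left to right, this step is a 1,3-dipolar cycloaddition of an azide to an alkene. Partner A is `CS(=O)(=O)[N:7]=[N+:6]=[N-:5]`, which bears N5, N6 and N7, and partner B is `[CH2:4]=[CH:3]N(C)C(C)=O`, which bears C3 and C4.

Now look at what sits on the reacting atoms. On partner A, N7 carries the methylsulfonyl group, N6 stands in the middle of the nitrogen chain, and N5 is its open end. On partner B, C3 carries the amide nitrogen with its methyl and acetyl groups, and C4 is the methylene end. N7 joins C4 and N5 joins C3, so a ring of five atoms closes: C3, C4, N7, N6 and N5.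

The two ends of each partner differ, and that leaves several things open. Does one new bond stand out from the other at the saddle point? Where on the path does that point lie? Which partner hands electrons to which? What does it cost to bend each molecule into shape, and how high is the climb?

Start with the distances. The optimised transition state has N7-C4 at 2.09 Å and N5-C3 at 2.23 Å at the transition state. At the other end, the finished ring has an N7-C4 distance of 1.47 Å at the product end of the path and an N5-C3 distance of 1.50 Å.

Distances alone give no measure of bonding, so the next gauge is bond order, and the bond orders are of Wiberg's kind, in the IAO basis and the charges are IAO charges, at B3LYP-D3(BJ)/def2-SVP. N7-C4 has made 36% of its change in bond order at the transition state, and N5-C3 has made 33% of its change in bond order. At the transition state, N7-C4 and N5-C3 are about equally far along. The bonds already present in the partners stand at a C4-C3 bond order of 1.51 at the transition state, an N7-N6 bond order of 1.39 and an N6-N5 bond order of 2.11.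

Where does this structure lie on the path? The transition state is early, and the path has a single stage.

Next, the direction of electron flow. In the calculation, partner B has given up 0.13 e of charge at the transition state, and partner A has taken up 0.13 e of charge at the transition state. On the orbitals, the gap from the HOMO of partner B to the LUMO of partner A at B3LYP-D3(BJ)/def2-SVP, 3.9 eV, is smaller than the gap from the HOMO of partner A to the LUMO of partner B at B3LYP-D3(BJ)/def2-SVP, 8.1 eV.

Now the energies. Unless the sentence names something else, read every energy as free energy (harmonic, 1 atm) at ωB97X-D/def2-SVP on geometries from B3LYP-D3(BJ)/def2-SVP in the gas phase and every barrier as measured from the complex of the two partners.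

What does the bending cost? Here the electronic distortion energy of partner A at B3LYP-D3(BJ)/def2-SVP in the gas phase, 26.6 kcal/mol, is larger than that of partner B, 12.5 kcal/mol. The balance of these costs against the contact between the partners is simple arithmetic: the 26.6 kcal/mol of electronic energy to distort partner A, the 12.5 kcal/mol of electronic energy to distort partner B and the electronic interaction energy of -23.9 kcal/mol between them add up to the barrier of 15.2 kcal/mol in electronic energy above the separated molecules at B3LYP-D3(BJ)/def2-SVP in the gas phase.

How high is the climb for the step itself? The calculation gives a barrier of 28.4 kcal/mol at ωB97X-D/def2-SVP//B3LYP-D3(BJ)/def2-SVP in the gas phase, in free energy (harmonic, 1 atm), above the complex of the two partners.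

And where does the step end? It closes at the ring, with a reaction energy of -20.2 kcal/mol at ωB97X-D/def2-SVP//B3LYP-D3(BJ)/def2-SVP in the gas phase, in free energy (harmonic, 1 atm), between the minima at the two ends of the path.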